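`CO[C@@H]1[C@H](C=O)[C@@:3]2(N(C)C(C)=O)[N:2]=[N:8][C@@H:5]1[N:4]=[N:1]2`

The reacting atoms of this bicycle are its two bridgehead carbons, C3 and C5, and the four nitrogens between them. C3 carries an amide nitrogen that bears a methyl and an acetyl group, and C5 carries a hydrogen. The ring carbon next to C3 holds a formyl group, and the ring carbon next to C5 holds a methoxy group. Three two-atom bridges join the bridgeheads: the pair N2 and N8, the pair N1 and N4, and the two carbons just named. Written out with labels, the step is `CO[C@@H]1[C@H](C=O)[C@@:3]2(N(C)C(C)=O)[N:2]=[N:8][C@@H:5]1[N:4]=[N:1]2>>CO[C@@H]1[C@H](C=O)[C:3](N(C)C(C)=O)=[N:2][N:8]=[CH:5]1.[N:4]#[N:1]`.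

As drawn, from left to right, this step is a retro-Diels-Alder loss of dinitrogen from the bridged adduct of an azine and an alkene or allene.

C3-N1 and N4-C5 break, and N1 and N4 leave as dinitrogen. C3-N2 rises to a double bond, C5-N8 rises to a double bond, and N8-N2 drops to a single bond. The organic product keeps a six-membered ring: C3, N2, N8, C5 and the two carbons that hold the formyl and methoxy groups.

How high is the saddle point between these structures, and how far does that number differ from level to level? The saddle point and the minima on both sides were optimised at B3LYP-D3(BJ)/def2-SVP, and every other level named here is a single point on those geometries. Unless something else is named, barriers are counted from the reactant at its lowest located minimum and given in electronic energy, in the gas phase, at B3LYP-D3(BJ)/def2-SVP. The geometry's own level yields a 7.6 kcal/mol barrier in electronic energy above the reactant at its lowest located minimum at B3LYP-D3(BJ)/def2-SVP in the gas phase. The first single point comes to a 7.4 kcal/mol barrier in electronic energy above the reactant at its lowest located minimum at B3LYP/6-31G(d)//B3LYP-D3(BJ)/def2-SVP in the gas phase. The next stands at a 6.3 kcal/mol barrier in electronic energy above the reactant at its lowest located minimum at B3LYP-D3(BJ)/def2-TZVP//B3LYP-D3(BJ)/def2-SVP in the gas phase. A change of functional, on the basis set of the geometries, brings a 10.8 kcal/mol barrier in electronic energy above the reactant at its lowest located minimum at PBE0-D3(BJ)/def2-SVP//B3LYP-D3(BJ)/def2-SVP in the gas phase.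

What separates the two ends of the step? The geometry's own level returns a -38.4 kcal/mol reaction energy in electronic energy between the separate, relaxed molecules of the two sides at B3LYP-D3(BJ)/def2-SVP in the gas phase. The first single point returns a -42.6 kcal/mol reaction energy in electronic energy between the separate, relaxed molecules of the two sides at B3LYP/6-31G(d)//B3LYP-D3(BJ)/def2-SVP in the gas phase. The next gives a -44.0 kcal/mol reaction energy in electronic energy between the separate, relaxed molecules of the two sides at B3LYP-D3(BJ)/def2-TZVP//B3LYP-D3(BJ)/def2-SVP in the gas phase. The change of functional gives a -30.6 kcal/mol reaction energy in electronic energy between the separate, relaxed molecules of the two sides at PBE0-D3(BJ)/def2-SVP//B3LYP-D3(BJ)/def2-SVP in the gas phase.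

How large is the step from the geometry's own level to each of the others, for this one saddle point? Taking the levels in the same order, going from B3LYP-D3(BJ)/def2-SVP to B3LYP/6-31G(d)//B3LYP-D3(BJ)/def2-SVP, in electronic energy in the gas phase, moves the barrier, counted from the reactant at its lowest located minimum, by 0.2 kcal/mol: the two values count as about the same. Next, going from B3LYP-D3(BJ)/def2-SVP to B3LYP-D3(BJ)/def2-TZVP//B3LYP-D3(BJ)/def2-SVP, in electronic energy in the gas phase, lowers the barrier, counted from the reactant at its lowest located minimum, by 1.3 kcal/mol. Finally, going from B3LYP-D3(BJ)/def2-SVP to PBE0-D3(BJ)/def2-SVP//B3LYP-D3(BJ)/def2-SVP, in electronic energy in the gas phase, raises the barrier, counted from the reactant at its lowest located minimum, by 3.2 kcal/mol.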